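A forecaster looking at this step could see the drawn structures and the bonds that change. No number from the calculation was in view. The step as drawn runs `C/[N:2]=[N+:7](\C)[N-:9]C(=O)C(F)(F)F.C1CC1[C:5]#[CH:6]>>C[N:2]1[N:7](C)[N:9](C(=O)C(F)(F)F)[C:5](C2CC2)=[CH:6]1`. As drawn, from left to right, this step is a 1,3-dipolar cycloaddition of an azimine to an alkyne. Partner A is `C/[N:2]=[N+:7](\C)[N-:9]C(=O)C(F)(F)F`, which bears N2, N7 and N9, and partner B is `[CH:6]#[C:5]C1CC1`, which bears C5 and C6.

Start with what the drawing shows. In partner A the central nitrogen N7 carries a methyl group and the formal positive charge. N2 at one end carries the other methyl group. N9 at the far end carries the formal negative charge and the trifluoroacetyl group. In partner B the cyclopropyl group stands on C5, and C6 is the terminal carbon with its hydrogen. Two bonds form, N2-C6 and N9-C5. The product is a five-membered ring with three nitrogens in a row.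

The forecaster reasoned that the trifluoroacetyl group would draw density out of N9, so that N9 would be a poor nucleophile despite its formal negative charge. The forecaster judged that N2, next to the positive N7, would be the electrophilic end of the dipole. The cyclopropyl group was thought to be a mild donor, and that should give the terminal carbon C6 the larger share of the filled pi orbital. The forecaster concluded that the main contact would be between N2 and C6. The forecaster expected N2-C6 to be the tighter bond at the transition state and N9-C5 to be noticeably longer.

For the height of the climb, the forecaster argued that the positive central nitrogen would polarise the dipole and make it reactive. The alkyne, on the other hand, would need to bend appreciably to reach the transition state. The forecaster weighed these two points and guessed a figure for the barrier above the complex of the partners. The forecaster expected a central transition state, midway along the path.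

Now the calculation. Its saddle point is a ring of five reacting atoms. It has a single imaginary frequency of 368i cm-1, and along the path the bonds change in one stage.

Take the new bond at the methylated end of the chain of nitrogens. The optimised structure has an N2-C6 distance of 2.04 Å at the transition state. The forecast of 2.15 Å for N2-C6 was 0.11 Å too long, which counts as a hit. Turning to the other new bond, at the acylated nitrogen, the calculation has an N9-C5 distance of 2.31 Å. The forecast of 2.35 Å for N9-C5 was 0.04 Å too long, which counts as a hit. The closed ring, for scale, has an N2-C6 distance of 1.40 Å at the product end of the path and an N9-C5 distance of 1.45 Å.

How far have the bonds come at the saddle point? The bond orders are of Wiberg's kind, in the IAO basis and the charges are IAO charges, at B3LYP-D3(BJ)/def2-SVP. The bond order of N2-C6 at the transition state, 0.39, is larger than that of N9-C5, 0.24. Among the bonds already in place, the computed structure has N2-N7 with a bond order of 1.34 at the transition state, C6-C5 with a bond order of 2.44 and N7-N9 with a bond order of 1.22. N2-C6 stands at 35% of its change in bond order, and N9-C5 stands at 25% of its change in bond order. The two forming bonds have made 30% of their change in bond order on average. The blind forecast that the transition state would be central does not hold: this is an early transition state.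

That leaves the energy bill. Energies are given in electronic energy at ωB97M-V/def2-TZVP//B3LYP-D3(BJ)/def2-SVP in the gas phase, unless something else is named, and a barrier is counted from the complex of the two partners. Reshaping the two molecules and letting them interact comes as one account: the 11.7 kcal/mol of electronic energy to distort partner A, the 9.5 kcal/mol of electronic energy to distort partner B and the electronic interaction energy of -15.6 kcal/mol between them add up to the barrier of 5.6 kcal/mol in electronic energy above the separated molecules at B3LYP-D3(BJ)/def2-SVP in the gas phase. The electronic distortion energy of partner B at B3LYP-D3(BJ)/def2-SVP in the gas phase, 9.5 kcal/mol, is smaller than that of partner A, 11.7 kcal/mol. Closing the ring comes with a -48.2 kcal/mol reaction energy in electronic energy between the minima at the two ends of the path at ωB97M-V/def2-TZVP//B3LYP-D3(BJ)/def2-SVP in the gas phase. For the climb itself, the calculation gives a barrier of 19.8 kcal/mol in electronic energy above the complex of the two partners at ωB97M-V/def2-TZVP//B3LYP-D3(BJ)/def2-SVP in the gas phase. The blind forecast of 18.0 kcal/mol for the barrier in electronic energy above the complex of the two partners at ωB97M-V/def2-TZVP//B3LYP-D3(BJ)/def2-SVP in the gas phase was 1.8 kcal/mol too low, which counts as a hit.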